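`COC[C:1]#[N+:7][S-:9].CS[CH:8]=[CH2:3]>>COC[C:1]1=[N:7][S:9][CH2:3][C@@H:8]1SC`

`Fc1ccccc1[C:1]#[N+:7][S-:9].CS[CH:8]=[CH2:3]>>CS[C@@H:8]1[C:1](c2ccccc2F)=[N:7][S:9][CH2:3]1`

As drawn, from left to right, either reaction is a 1,3-dipolar cycloaddition of a nitrile sulfide to an alkene.

The single change between the two structures is the group on C1: a methoxymethyl group in the methoxymethyl member, a 2-fluorophenyl group in the 2-fluorophenyl member. The methoxymethyl group is joined to C1 through its methylene carbon, the 2-fluorophenyl group through a ring carbon, with fluorine on the neighbouring ring carbon. In both members C1 is the nitrile sulfide carbon, triple-bonded to N7; N7 carries a formal positive charge and is bonded to S9, which carries a formal negative charge. The partner of both is methyl vinyl sulfide, whose double bond joins C8, bearing the methylthio group, to the methylene end C3. Two bonds form: C1-C8 closes between the nitrile sulfide carbon and the substituted alkene carbon, and S9-C3 closes between sulfur and the methylene end. No bond breaks as drawn; C1-N7 drops to a double bond and C8-C3 drops to a single bond. The varied group sits directly on a reacting atom, C1, which is one end of a new bond. Each product is an uncharged five-membered ring in which sulfur and nitrogen are neighbours. In that ring C1 keeps the varied group, and C8 keeps the methylthio group and is a stereocentre.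

The geometries come from B3LYP-D3(BJ)/def2-SVP for both kinds of energy, the harmonic frequencies from the same level; for either member a barrier is the height above the separated molecules; at 1.0 kcal/mol or less a gap counts as too close to call; the level B3LYP-D3(BJ)/def2-SVP and the gas phase apply to every barrier here; for the free energies every molecule counts as an ideal gas at 1 atm and 298.15 K; at the saddle point the two molecules move as one: of two molecules' translation and rotation only one molecule's is left, and the free energy counts that loss where the electronic energy does not. In electronic energy one finds a barrier of 4.3 kcal/mol for the methoxymethyl member and of 6.1 kcal/mol for the 2-fluorophenyl member; between the two lies a gap of 1.8 kcal/mol, the methoxymethyl member being the lower. For the methoxymethyl member the barrier in free energy is 18.2 kcal/mol, for the 2-fluorophenyl member it is 20.0 kcal/mol; between the two lies a gap of 1.8 kcal/mol, the methoxymethyl member being the lower. From electronic energy to free energy the methoxymethyl member's barrier moves by +13.9 kcal/mol and the 2-fluorophenyl member's by +13.9 kcal/mol: taken as the 2-fluorophenyl member's barrier less the methoxymethyl member's, the gap is +1.8 kcal/mol before the change and after, the same to the tenth. Over 529 counted pairs, made of 374 reactions of this class, a gap moves by 0.4 kcal/mol in the median where a barrier moves by 13.0 kcal/mol (sizes alone), and by 1.0 kcal/mol or less in eight pairs of ten; of the 285 pairs with a called gap in electronic energy the order is the same in free energy for 230, the other way round for 1 and too close to call for 54; this pair is one of those counted. If a further pair of this class is in question, take the gap in electronic energy as the estimate of the gap in free energy, usually to within 1.0 kcal/mol; against a gap's 0.4 kcal/mol, a barrier's own median move is 13.0 kcal/mol: twice as much or more; these numbers leave aside how near the harmonic treatment comes to the truth. Here the gap moves by 0.0 kcal/mol, which is within the allowance of 1.0 kcal/mol; the methoxymethyl member has the lower barrier in electronic energy and in free energy alike: the order holds.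

How often such an estimate holds was counted on some computed cases of the class; for further cases it may hold less often.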